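`C[N+:6](C)([O-:7])[CH2:4][C:5]#[C:3]C1CCCC1>>C[N:6](C)[O:7][C:3](C1CCCC1)=[C:5]=[CH2:4]`

`C[N+:6](C)([O-:7])[CH2:4][C:5]#[C:3]c1ccc(C#N)cc1>>C[N:6](C)[O:7][C:3](c1ccc(C#N)cc1)=[C:5]=[CH2:4]`

Each of the two reactions drawn here, read from left to right, is a [2,3] shift of propargylamine N-oxides to O-allenyl hydroxylamines.

The single change between the two structures is the group on C3: the cyclopentyl member carries a cyclopentyl group there, the 4-cyanophenyl member a 4-cyanophenyl group. A cyclopentyl group is a saturated ring of five carbon atoms, joined through one of them. A 4-cyanophenyl group is a benzene ring of six carbon atoms, joined through one of them, with a cyano group at the para position. The rest of the two reactants is identical. Each reactant is a tertiary amine oxide: N6 bears two methyl groups, the methylene carbon C4 and O7, with a formal positive charge on N6 and a formal negative charge on O7. C4 is also bonded to C5, and C5 is joined to C3 by a triple bond. The same bonds change in both members. C3-O7 forms, and C4-N6 breaks. C3-C5 is a triple bond in the reactant and a double bond in the product, and C5-C4 rises to a double bond. The varied group stands directly on C3, an atom that gains a bond to O7. Each product is an allenyl hydroxylamine: uncharged N6 carries its two methyl groups and O7, O7 is bonded to C3, and C3, C5 and C4 form an allene with a methylene end at C4.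

Each structure is optimised at B3LYP-D3(BJ)/def2-SVP, and the harmonic frequencies are computed on it at the same level; every barrier below is computed at B3LYP-D3(BJ)/def2-SVP in the gas phase; both members' barriers are counted from the reactant at its lowest located minimum; no lower barrier is named where the two lie within 1.0 kcal/mol; a zero-point-corrected energy holds the electronic energy and the zero-point energy of the harmonic vibrations.

In electronic energy one finds a barrier of 13.1 kcal/mol for the cyclopentyl member and of 11.2 kcal/mol for the 4-cyanophenyl member, a gap of 1.9 kcal/mol with the 4-cyanophenyl member as the lower.

In the zero-point-corrected energy the calculation gives 11.5 kcal/mol for the cyclopentyl member and 9.6 kcal/mol for the 4-cyanophenyl member: the 4-cyanophenyl member has the lower barrier, by 1.9 kcal/mol.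

From electronic energy to the zero-point-corrected energy the cyclopentyl member's barrier moves by -1.6 kcal/mol and the 4-cyanophenyl member's by -1.6 kcal/mol: taken as the 4-cyanophenyl member's barrier less the cyclopentyl member's, the gap is -1.9 kcal/mol before the change and after, the same to the tenth.

Over 46 counted pairs, made of 36 reactions of this class, the sizes of the moves have these medians: 1.7 kcal/mol for a barrier, 0.1 kcal/mol for a gap; for eight of ten gaps the move is 0.1 kcal/mol or less; where the gap is called in electronic energy, in 18 pairs, the order holds in the zero-point-corrected energy in 16, turns in none and is too close to call in 2; this pair is among those counted.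

With a further pair of the class in view, the estimate of the gap in the zero-point-corrected energy is the gap in electronic energy, to within 0.1 kcal/mol in eight cases of ten; a single barrier is another matter: its median move, 1.7 kcal/mol, is at least twice the gap's, 0.1 kcal/mol; none of these numbers says how accurate the harmonic treatment is.

The gap of this pair moves by 0.0 kcal/mol, which lies within the 0.1 kcal/mol that covers eight cases of ten; the pair's order holds: the 4-cyanophenyl member has the lower barrier in electronic energy and in the zero-point-corrected energy.

How often such an estimate holds was counted on some computed cases of the class; for further cases it may hold less often.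

Outside that comparison, on the same geometries, the more reliable ωB97M-V/def2-TZVP gives electronic barriers of 22.5 kcal/mol for the cyclopentyl member and 20.0 kcal/mol for the 4-cyanophenyl member.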